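The step in view is `C[C@H]1CN(c2ccc3nc(-c4ccccc4)c(-c4ccncc4)n3n2)CC[N@+:5]1([CH2:8][CH:4]=[CH2:1])[O-:9]>>n12nc(ccc1nc(-c1ccccc1)c2-c1ccncc1)N1C[C@@H]([N:5](CC1)[O:9][CH2:1][CH:4]=[CH2:8])C`. The forecaster's first thought was that the anionic oxygen O9 should attack the alkene end C1 while C8-N5 should break. The drawing shows a [2,3]-sigmatropic shift of an N-allyl amine oxide. In the reactant N5 carries a formal positive charge and O9 a formal negative charge. In the product both atoms are neutral, and O9 is bonded to N5 and C1. C1-O9 forms and C8-N5 breaks; C4-C8 turns into a double bond and C1-C4 drops to a single bond. N5 belongs to a six-membered ring with a second nitrogen, which bears a fused heteroaryl group.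

The forecaster expected a large driving force. The forecaster reasoned that a charge-separated nitrogen-oxygen unit would be neutralised, and that a strong carbon-oxygen bond would form. It reasoned that the price would be only a weak, polarised bond to a cationic nitrogen. The forecaster argued that O9 should be highly nucleophilic in the gas phase, and that the reactant should lie high in energy. The forecaster expected both effects to lower the barrier. The forecaster thought the distant heteroaryl group should matter little. The forecaster concluded that the step should run readily. For the transition state, the forecaster expected C8-N5 to be clearly stretched. The forecaster expected C1-O9 to remain long, with a loose, somewhat polarised allyl-like fragment over the nitrogen-oxygen unit.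

Now the energies. The source of structures and energies is OrbMol v2, which is a neural network potential. Counting starts at the minimum at the start of the path, in gas-phase electronic energy. The step has a reaction energy that comes to -10.8 kcal/mol between the minima at either end. The computation finds a barrier that comes to 24.1 kcal/mol. The blind forecast of 17.0 kcal/mol for the barrier turned out 7.1 kcal/mol too low. The barrier is that of one starting conformer.

Geometry comes next. Bond orders are Wiberg values, taken from GFN2-xTB. The allyl unit at the saddle point has C4-C8 with a bond order of 1.47 at the transition state and C1-C4 with a bond order of 1.42. The two bonds that change as drawn show C8-N5 with a bond order of 0.37 and C1-O9 with a bond order of 0.45. The reactant has C8-N5 of length 1.51 Å at the path's start, and the saddle point has C8-N5 of length 1.97 Å at the saddle. The forecast of 1.95 Å for C8-N5 came out 0.02 Å too short. The product has a C1-O9 separation of 1.42 Å at the end of the path, and the saddle point has C1-O9 at 1.92 Å at the saddle point. The forecast of 2.12 Å for C1-O9 proved 0.20 Å too long. The potential approximates ωB97M-V/def2-TZVPD. A fit to DFT on similar steps lowered the energy of the saddle point by three tenths of a kcal/mol.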